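Which bonds does the step `COC(=O)c1ccc([S@@:8](=O)[O:5][CH2:6][CH:9]=[CH2:7])cc1>>COC(=O)c1ccc([S@:8](=O)([CH2:7][CH:9]=[CH2:6])=[O:5])cc1` make and break, and what stands at the reacting atoms on each side? C7-S8 has to form and C6-O5 has to break. The step drawn here, read from left to right, is a [2,3] rearrangement of an allyl sulfinate to an allyl sulfone.

The reactant is a benzene ring with two groups para to each other: a methyl ester and a sulfinate group. Its sulfur, S8, carries three partners: the ring carbon, an unlabelled oxygen and O5. S8 is drawn with a defined configuration. O5 links S8 to an allyl chain that runs C6, C9, C7. C6 is a methylene carbon bound to O5, C9 is a carbon with one hydrogen, and C7 is a terminal methylene joined to C9 by the double bond.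

The product is an aryl sulfone with the ester para to sulfur. S8 carries four partners here: the ring carbon, the unlabelled oxygen, O5 and C7. Both oxygens are drawn with double bonds to S8, and the plain structure marks no configuration at sulfur. O5-S8 rises to a double bond. The allyl chain is bound to S8 through C7, which is a methylene carbon on this side. C7-C9 drops to a single bond, and C9-C6 rises to a double bond, with C6 as the new terminal methylene. Neither C6 nor C7 bears any substituent beyond its two hydrogens. Both molecules are neutral as drawn, and at the transition state the reacting atoms form a ring of five atoms.

A reaction energy is the difference between the reactant and the product, each at its lowest located minimum; the energies are electronic, in the gas phase; only the level of the energy changes: the geometries are those of B3LYP-D3(BJ)/def2-SVP. This step's reaction energy is 2.5 kcal/mol at B3LYP-D3(BJ)/def2-SVP and -11.7 kcal/mol at ωB97M-V/def2-TZVP: a shift of -14.2 kcal/mol; so the reaction energy changes sign with the level. Within the class, over 97 counted steps, the median shift is -14.6 kcal/mol and eight of ten fall between -15.5 kcal/mol and -13.5 kcal/mol; this step, one of those counted, lies inside that span. With a further step of this class in hand, the estimate of the reaction energy at ωB97M-V/def2-TZVP is the value at B3LYP-D3(BJ)/def2-SVP less 14.6 kcal/mol; the margin is 1.1 kcal/mol, as far as that span reaches from the median; what the margin covers is the shift's spread among the counted steps, not the error of either level. Applied to this step, the rule turns 2.5 kcal/mol into -12.1 kcal/mol (less 14.6 kcal/mol), against -11.7 kcal/mol at ωB97M-V/def2-TZVP; 0.4 kcal/mol apart, inside the margin.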